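Start with the groups on and next to the reacting atoms, which you can read straight off the drawing: `C[C:9]([CH:5]=[CH2:4])=[CH2:2].O=[N+]([O-])[C:6]#[C:7]C(F)(F)F>>C[C:9]1=[CH:5][CH2:4][C:6]([N+](=O)[O-])=[C:7](C(F)(F)F)[CH2:2]1`. As drawn, from left to right, this step is a Diels-Alder reaction with an alkyne as the dienophile.

What does the diene carry? Its four-carbon chain runs C2, C9, C5, C4, with C9-C2 and C4-C5 drawn as double bonds. Both ends, C2 and C4, are methylene ends. Next to C2 stands C9, which carries a methyl group, and next to C4 stands C5, which carries one hydrogen. And the alkyne? Its triple bond joins C6 and C7; C6 bears the nitro group and C7 bears the trifluoromethyl group, so each reacting carbon of this partner has one substituent.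

Which bonds change? C4-C6 forms and C2-C7 forms, two new carbon-carbon single bonds. C5-C9 rises to a double bond, while C4-C5 and C9-C2 each drop to a single bond. C6-C7 goes from a triple bond to a double bond. What is new in the product is a six-membered carbon ring, in which the nitro and trifluoromethyl groups stand on the two ends of one ring double bond.

Both barriers are electronic energies in the gas phase, counted from the separated molecules, on geometries from B3LYP-D3(BJ)/def2-SVP. This step's barrier is 10.9 kcal/mol at B3LYP/def2-SVP and 2.2 kcal/mol at B3LYP-D3(BJ)/def2-SVP: it moves by -8.7 kcal/mol. In its class the 377 steps computed alike have a median move of -9.7 kcal/mol; the middle eight tenths reach from -11.3 kcal/mol to -8.0 kcal/mol: this step lies inside that span. The class's median added to the barrier at B3LYP/def2-SVP estimates the barrier at B3LYP-D3(BJ)/def2-SVP for a next step computed alike, 1.7 kcal/mol being the allowance: the sum lay that near in eight of ten or more of the steps counted. Left as they are, this step's two barriers are 8.7 kcal/mol apart; adding the median gives 1.2 kcal/mol and leaves 1.0 kcal/mol: within the allowance. This step is one of the 377 steps counted.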